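Which bonds have to be made and broken in `C[C:8](C)([O:3]N)[NH:5][CH:9]=O>>C[C:8](C)=[NH:5].N[O:3][CH:9]=O`? One bond forms, C9-O3, and two break, N5-C9 and C8-O3. The steps of its class are taken from two public data sets and computed anew: those in which the same pattern of bonds between the same elements forms, breaks and changes in order. What are you looking at in the reactant `C[C:8](C)([NH:5][CH:9]=O)[O:3]N`? Take C8 as your centre: it is a saturated carbon with four single bonds, two to methyl groups, one to O3 and one to N5. O3 links C8 to an amino group, and that amino group stays on O3 throughout. N5 bears one hydrogen and links C8 to C9. And C9? It is the carbon of a formyl group: it has one hydrogen, a double bond to its own oxygen, and the single bond to N5. You therefore have one carbon holding both an oxygen and a nitrogen, with the formyl group on the nitrogen.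

Where does that formyl group have to go? C9 parts from N5 and takes up O3, bringing its hydrogen and its carbonyl oxygen along. O3 parts from C8, and the one molecule comes apart into two. At the saddle point the reacting atoms form a ring of four atoms: C8, O3, C9 and N5. What is new in the products? C8-N5 rises to a double bond, which gives the imine `CC(C)=N`, and the new C9-O3 bond gives `N[O:3][CH:9]=O`, in which O3 bears the amino group and the formyl group.

Electronic energies in the gas phase, barriers from the minimum at the reactant end of the path; both levels on geometries from B3LYP-D3(BJ)/def2-SVP. At B3LYP/def2-SVP this step's barrier is 51.3 kcal/mol, at B3LYP-D3(BJ)/def2-SVP 52.0 kcal/mol: a move by +0.7 kcal/mol. That move has a median of -0.3 kcal/mol in its class (143 steps computed alike) and runs from -1.0 kcal/mol to +0.3 kcal/mol in eight of ten: this step lies over the upper end of that span. The class's median move, -0.3 kcal/mol, is small: what counts on a next step of this class computed alike is the allowance: the barrier at B3LYP/def2-SVP with the median added came within 0.7 kcal/mol of the barrier at B3LYP-D3(BJ)/def2-SVP in eight of ten or more of these steps. This step's own sum, 51.0 kcal/mol, misses its barrier at B3LYP-D3(BJ)/def2-SVP by 1.0 kcal/mol: more than the allowance; taken as it is, the barrier at B3LYP/def2-SVP misses that at B3LYP-D3(BJ)/def2-SVP by 0.7 kcal/mol; this step is itself among the 143 steps counted.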